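Look at this step with me: `C[C@H](c1cccs1)[N:3](CCC[CH2:4][Br:1])CCNC(=O)C1=CC(C)(C)NC1(C)C>>C[C@H](c1cccs1)[N+:3]1(CCNC(=O)C2=CC(C)(C)NC2(C)C)CCC[CH2:4]1.[Br-:1]`. N3-C4 has to form and C4-Br1 has to break, and nothing else in the drawing changes its connections. The step is a ring closure in which an amine drives out bromide from its own chain.

What sits on the reacting atoms? C4 is a methylene end, carrying two hydrogens, Br1 and the rest of the chain. N3 is a tertiary amine nitrogen with three arms: the chain that runs out to C4, a carbon bearing a methyl group and a thiophene ring, and a two-carbon link to an amide. In the product N3 carries four carbon neighbours, and Br1 stands apart as bromide. Count around the new ring in the product and you get five members.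

Two questions stand open. How far has each bond changed at the transition state, and how large is the barrier? A word on terms: the Wiberg bond orders were computed with GFN2-xTB.

Take the reactant, which has C4-Br1 measuring 1.95 Å at the start of the path. What does the saddle point look like? It shows 2.09 Å for N3-C4 and 2.52 Å for C4-Br1 in the transition structure. And the bond orders there? You find an N3-C4 bond order of 0.32 and a C4-Br1 bond order of 0.55. On the other side, the product has an N3-C4 separation of 1.54 Å at the end of the path.

Now the energy. Both geometries and energies rest on the neural network potential OrbMol v2. For what comes next, energies are gas-phase electronic energy, counted from the path's first minimum, where nothing else is named. How high is the climb? The calculation gives a 23.3 kcal/mol barrier. And where does the step finish? It closes with a reaction energy of -8.9 kcal/mol from the first minimum to the last, where the products remain together as an ion pair. The path started from a single initial conformer. The potential approximates ωB97M-V/def2-TZVPD.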